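A: Start from the drawing, `O=[C:1]([NH2:5])[N:8]1C[CH2:4]1`. C1 is a carbonyl carbon. It carries an oxygen, the amino nitrogen N5 and the ring nitrogen N8. N8 sits in a three-membered ring with C4 and a second carbon. H5 is on N5, H4 is on C4.

B: And the products?

A: Three fragments: `[H][H]`, `[NH:5]=[C:1]=O` and `[CH:4]1=[N:8]C1`. C1-N8 breaks, C4-H4 breaks and N5-H5 breaks, while H5-H4 forms. In the drawings N8-C4 rises to a double bond, and N5-C1 rises to a double bond as well. The reacting atoms C1, N5, H5, H4, C4 and N8 form a ring of six at the transition state.

B: What would one expect from the structures alone?

A: The forecaster reasoned that neither hydrogen is acidic or hydridic enough for the pair to form easily. It also thought the ring carbon would hold its hydrogen firmly. From that it expected a barrier of the kind usual for extrusions of molecular hydrogen.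

B: And the position of the saddle point?

A: The forecaster judged that the step should cost energy overall. With three fragments forming, it expected a late transition state.

B: The sequence of the bonds?

A: The forecaster thought the ring carbon would have to release H4 toward H5, so the stretch of that bond should precede the pairing of the hydrogens. It expected the cleavage at the carbonyl carbon to wait until the hydrogen transfer was done. The path would then run in two stages, hydrogen transfer and then separation of the fragments.

B: Then fix the conventions and walk the path.

A: On the energies, the level is B3LYP-D3(BJ)/def2-SVP in the gas phase and the energies are given in electronic energy, unless something else is named; a barrier is counted from the minimum at the reactant end of the path. On the bonds, by bond order is meant the Wiberg bond order in the IAO basis.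

B: Where do the four bonds stand at the reactant end of the stretch?

A: The calculation gives that at 2% of the stretch of the path in which the bonds change the electronic energy at B3LYP-D3(BJ)/def2-SVP in the gas phase is 21.0 kcal/mol above the minimum at the reactant end of the path, with H5-H4 at 1.71 Å (bond order 0.01), C4-H4 at 1.10 Å (0.93), C1-N8 at 1.61 Å (0.85), N5-H5 at 1.02 Å (0.89).

B: Next I would look for the saddle point along that stretch.

A: According to the calculation, the transition state lies at 57% of the stretch of the path in which the bonds change. On its position, the blind forecast that the transition state would be late holds: judged by how far the bond changes have come, the transition state is late.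

B: How high is it?

A: The calculation gives a barrier of 93.0 kcal/mol in electronic energy above the minimum at the reactant end of the path at B3LYP-D3(BJ)/def2-SVP in the gas phase. The second level gives a barrier of 99.7 kcal/mol in electronic energy above the minimum at the reactant end of the path at ωB97M-V/def2-TZVP//B3LYP-D3(BJ)/def2-SVP in the gas phase. On the height, the blind forecast of 70.0 kcal/mol for the barrier in electronic energy above the minimum at the reactant end of the path at B3LYP-D3(BJ)/def2-SVP in the gas phase came out 23.0 kcal/mol too low.

B: Now the two bonds to hydrogen that are given up. How do they relate?

A: The calculation finds that along the path C4-H4 and N5-H5 change together.

B: And the bond at the carbonyl carbon, set against N5-H5 at the saddle point?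

A: There N5-H5 and C1-N8 are about equally far along at the transition state.

B: What of the guess on the ring hydrogen and the new pair?

A: On the sequence, the blind forecast that C4-H4 would change before H5-H4 along the path stays open: the calculation does not settle it.

B: And the shape of the path as a whole?

A: On that, the forecast that the path would run in two stages does not hold: along the path the bonds change in one stage.

B: Then show me the product end, with an eye on the hydrogen pair and the distance between the carbonyl carbon and the ring nitrogen.

A: The calculation gives that at 98% of the stretch of the path in which the bonds change the electronic energy at B3LYP-D3(BJ)/def2-SVP in the gas phase is 77.3 kcal/mol above the minimum at the reactant end of the path, with H5-H4 at 0.77 Å (bond order 0.94), C4-H4 at 2.43 Å (0.01), C1-N8 at 2.20 Å (0.11), N5-H5 at 2.03 Å (0.05).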